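`CC(=O)N[c:1]1o[cH:3][cH:7][cH:9]1.COC(=O)OC[CH:5]=[O:2]`

Let us start with what stands on the board. The five-membered furan ring carries an acetamido group on C1, next to the ring oxygen, and C3 on the far side of that oxygen bears a hydrogen. The partner is an aldehyde, with C5 doubly bonded to O2, and its neighbouring methylene holds a methyl carbonate group. We write the step as `CC(=O)N[c:1]1o[cH:3][cH:7][cH:9]1.COC(=O)OC[CH:5]=[O:2]>>COC(=O)OC[C@@H:5]1[C@@:1]2(NC(C)=O)O[C@H:3]([CH:7]=[CH:9]2)[O:2]1`. As drawn, from left to right, this step is a hetero-Diels-Alder reaction of a diene with a heterodienophile. Two bonds form, C1-C5 and C3-O2, and the reacting atoms make a ring of six atoms at the transition state, which is endo. C5-O2 drops to a single bond, C9-C7 rises to a double bond, and C1-C9 and C7-C3 each drop to a single bond.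

One would expect the acetamido group on C1 to raise the frontier orbital energy of the ring. The carbonate-bearing chain should make C5 more electrophilic. The forecaster reasoned that this match would lower the barrier. The forecaster argued that the loss of aromatic character would cost energy. An aldehyde should also offer less driving force than a carbon-carbon case. The forecaster concluded with one figure for the barrier and one for the reaction energy.

For all that we write next, unless something else is named, barriers are counted from the separated molecules and given in electronic energy, in the gas phase, at ωB97M-V/def2-TZVP//B3LYP-D3(BJ)/def2-SVP. The calculation gives a barrier of 21.3 kcal/mol above the separated molecules, in electronic energy at ωB97M-V/def2-TZVP//B3LYP-D3(BJ)/def2-SVP in the gas phase. Concerning that climb, the blind forecast of 23.0 kcal/mol for the barrier in electronic energy above the separated molecules at ωB97M-V/def2-TZVP//B3LYP-D3(BJ)/def2-SVP in the gas phase came out 1.7 kcal/mol too high, which counts as a hit.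

Now we walk through the kinds of energy. Zero-point motion brings us to a barrier of 23.4 kcal/mol above the separated molecules, in electronic energy with zero-point energy at ωB97M-V/def2-TZVP//B3LYP-D3(BJ)/def2-SVP in the gas phase. Next on the board comes a barrier of 22.4 kcal/mol above the separated molecules, in enthalpy at ωB97M-V/def2-TZVP//B3LYP-D3(BJ)/def2-SVP in the gas phase. The free energy of activation is the gap in free energy between the saddle point and the starting molecules, the quantity that enters the rate constant in transition state theory. We write down a barrier of 39.0 kcal/mol above the separated molecules, in free energy (harmonic, 1 atm) at ωB97M-V/def2-TZVP//B3LYP-D3(BJ)/def2-SVP in the gas phase. With the low modes treated after Grimme, we have a barrier of 38.9 kcal/mol above the separated molecules, in free energy (low modes after Grimme, 1 atm) at ωB97M-V/def2-TZVP//B3LYP-D3(BJ)/def2-SVP in the gas phase. Moving the standard state, we have a barrier of 37.1 kcal/mol above the separated molecules, in free energy (harmonic, 1 M) at ωB97M-V/def2-TZVP//B3LYP-D3(BJ)/def2-SVP in the gas phase. Both treatments at once give a barrier of 37.0 kcal/mol above the separated molecules, in free energy (low modes after Grimme, 1 M) at ωB97M-V/def2-TZVP//B3LYP-D3(BJ)/def2-SVP in the gas phase.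

Now we keep the geometries and swap the method. On the geometries optimised at B3LYP-D3(BJ)/def2-SVP, the saddle point's and those of the minima on both sides, the barrier in electronic energy above the separated molecules in the gas phase comes to 18.2 kcal/mol at B3LYP-D3(BJ)/def2-SVP, 17.1 kcal/mol at B3LYP-D3(BJ)/6-31G(d), 15.5 kcal/mol at PBE0-D3(BJ)/def2-SVP and 21.3 kcal/mol at ωB97M-V/def2-TZVP. Set against B3LYP-D3(BJ)/def2-SVP, B3LYP-D3(BJ)/6-31G(d)//B3LYP-D3(BJ)/def2-SVP lowers the barrier, counted from the separated molecules, by 1.1 kcal/mol; both barriers are in electronic energy in the gas phase. Set against B3LYP-D3(BJ)/def2-SVP, PBE0-D3(BJ)/def2-SVP//B3LYP-D3(BJ)/def2-SVP lowers the barrier, counted from the separated molecules, by 2.7 kcal/mol; both barriers are in electronic energy in the gas phase.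

Last, we surround the molecules with a continuum. The barrier, counted from the separated molecules, rises by 2.5 kcal/mol on the way from the gas phase into a conductor-like polarizable continuum model of toluene, at B3LYP-D3(BJ)/def2-SVP, in electronic energy, and the barrier, counted from the separated molecules, rises by 2.9 kcal/mol on the way from the gas phase into the SMD (solvation model based on density) continuum model of toluene, at B3LYP-D3(BJ)/def2-SVP, in electronic energy. Turning to the second solvent, the barrier, counted from the separated molecules, rises by 4.7 kcal/mol on the way from the gas phase into a conductor-like polarizable continuum model of acetonitrile, at B3LYP-D3(BJ)/def2-SVP, in electronic energy, and the barrier, counted from the separated molecules, rises by 4.8 kcal/mol on the way from the gas phase into the SMD (solvation model based on density) continuum model of acetonitrile, at B3LYP-D3(BJ)/def2-SVP, in electronic energy.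

Where does the step lead? The path ends with a 4.2 kcal/mol reaction energy between the minima at the two ends of the path, in electronic energy at ωB97M-V/def2-TZVP//B3LYP-D3(BJ)/def2-SVP in the gas phase. We note an 11.1 kcal/mol reaction energy between the minima at the two ends of the path, in electronic energy at B3LYP-D3(BJ)/def2-SVP in the gas phase. We also have a -2.9 kcal/mol reaction energy between the separate, relaxed molecules of the two sides, in electronic energy at ωB97M-V/def2-TZVP//B3LYP-D3(BJ)/def2-SVP in the gas phase. The blind forecast of -9.0 kcal/mol for the reaction energy in electronic energy between the separate, relaxed molecules of the two sides at ωB97M-V/def2-TZVP//B3LYP-D3(BJ)/def2-SVP in the gas phase came out 6.1 kcal/mol too low.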